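Here is the problem as it is set. We are given the step `O[c:1]1[cH:4][cH:3][cH:5][n:7]1[CH3:9]>>O[C:1]1=[N:7][C@H:5]([CH3:9])[CH:3]=[CH:4]1`, a single reactant going to a single product. We are asked how high the barrier is and where the saddle point lies between the two sides. On the convention for the answer: energies are given in electronic energy at ωB97X-D3/def2-TZVP in the gas phase, unless something else is named, and a barrier is counted from the reactant as the data set optimised it. The energies at ωB97X-D3/def2-TZVP are those of the data set of Grambow, Pattanaik and Green; the set checked that the motion of the imaginary mode fits the bonds that change and reports no path followed down from the saddle point; bond orders, charges and any energy named at B3LYP-D3(BJ)/def2-SVP are ours, on the data set's geometries.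

Let us read the structures. The reactant `[CH3:9][n:7]1[cH:5][cH:3][cH:4][c:1]1O` is a five-membered ring in which N7 carries the methyl carbon C9 and C1 carries the hydroxyl group. In the product `[CH3:9][C@@H:5]1[CH:3]=[CH:4][C:1](O)=[N:7]1` the methyl group stands on C5, the ring neighbour of N7, and C5 also keeps its hydrogen. C9-N7 breaks and C9-C5 forms. N7, C5 and C9 are the reacting atoms, and they make a ring of three at the saddle point. In the drawn product the double bonds stand between C1 and N7 and between C3 and C4.

What should the climb cost? The forecaster reasoned that the delocalised ring would have to give up its stabilisation as the methyl group draws on the nitrogen lone pair. It reasoned further that a saturated carbon should have no low orbital for bridging two atoms, so the shift was expected to be costly. The hydroxyl group was thought to give the saddle point no real help. The calculation gives a 64.5 kcal/mol barrier in electronic energy at ωB97X-D3/def2-TZVP in the gas phase (above the reactant as the data set optimised it). On that number, the blind forecast of 58.0 kcal/mol for the barrier in electronic energy at ωB97X-D3/def2-TZVP in the gas phase (above the reactant as the data set optimised it) came out 6.5 kcal/mol too low.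

Next we ask about the two sides. The calculation gives a reaction energy of 2.8 kcal/mol in electronic energy at ωB97X-D3/def2-TZVP in the gas phase (between the two sides as the data set optimised them). For the way back it gives a reverse barrier of 61.8 kcal/mol in electronic energy at ωB97X-D3/def2-TZVP in the gas phase (above the product as the data set optimised it).

Now the geometry of the three-membered arrangement. The forecaster pictured the methyl carbon held weakly by both N7 and C5 at once. It expected the bond to nitrogen to be the shorter of the two, since bonds to nitrogen should be shorter than bonds to carbon. For reference, the calculation gives a C9-N7 distance of 1.44 Å in the reactant as the data set optimised it and a C9-C5 distance of 1.52 Å in the product as the data set optimised it. On the forming bond, the blind forecast of 2.05 Å for C9-C5 at the transition state came out 0.12 Å too long, which counts as a hit. On the breaking bond, the forecast of 1.95 Å for C9-N7 came out 0.07 Å too long, which counts as a hit.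

Where does the saddle point lie? We need bond orders for that: bond orders are Wiberg bond orders in the IAO basis and charges are IAO charges, at B3LYP-D3(BJ)/def2-SVP on the data set's geometries. The methyl carbon shows a C9-C5 bond order of 0.45 at the transition state and a C9-N7 bond order of 0.46. On how far each has come: C9-C5 has made 45% of its change in bond order, and C9-N7 has made 54% of its change in bond order. On the average, the two forming and breaking bonds have made 50% of their change in bond order on average, and the saddle point is central. Around the ring the calculation gives an N7-C1 bond order of 1.36 at the transition state, a C5-C3 bond order of 1.40 and a C3-C4 bond order of 1.41, and beside them a C4-C1 bond order of 1.37. For the charge on nitrogen we find N7 with a charge of -0.08 e in the reactant as the data set optimised it and then N7 with a charge of -0.27 e at the transition state.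

In short: a barrier of 64.5 kcal/mol in electronic energy at ωB97X-D3/def2-TZVP in the gas phase (above the reactant as the data set optimised it); a central transition state.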